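`O=[C:2]=[C:4](F)F.COC(=O)[C:1]#[C:5]C(C)(C)C`

Which bonds have to be made and broken among C1, C2, C4 and C5 in the step `O=[C:2]=[C:4](F)F.COC(=O)[C:1]#[C:5]C(C)(C)C>>COC(=O)[C:1]1=[C:5](C(C)(C)C)[C:2](=O)[C:4]1(F)F`, and what does each reacting atom carry on the two sides?

As drawn, from left to right, this step is a [2+2] cycloaddition of a ketene with an alkyne to a cyclobutenone.

C4-C1 and C2-C5 are the two new bonds, and each joins a carbon of the ketene to a carbon of the alkyne. No pair of bonded atoms is separated outright: what goes is one of the two bonds between C4 and C2 and one of the three bonds between C5 and C1. C4-C2, a double bond in the ketene, drops to a single bond. C5-C1, a triple bond in the alkyne, drops to a double bond.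

On the left stand two molecules. In the ketene, C2 lies between C4 and an oxygen atom, with a double bond to that oxygen, and C4 carries two fluorine atoms. In the alkyne, C1 carries a methyl ester group, attached through the ester's carbonyl carbon, and C5 carries a tert-butyl group, attached through that group's central carbon.

On the right stands one molecule, with a ring of four carbon atoms. C2 is the carbonyl carbon of the ring, and C4 now has four single bonds, to C1, to C2 and to its two fluorine atoms. The ester group stands on the ring carbon bonded to C4, and the tert-butyl group stands on the ring carbon bonded to C2.

One set of geometries, optimised at B3LYP-D3(BJ)/def2-SVP, serves both levels; a reaction energy is the difference between the separate, relaxed molecules of the two sides; the energies are electronic, in the gas phase.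

This step's reaction energy reads -70.6 kcal/mol at M06-2X/def2-TZVP and -74.8 kcal/mol at ωB97M-V/def2-TZVP: a shift of -4.2 kcal/mol.

Over 108 counted steps of this class, the shift has its median at -3.8 kcal/mol; -4.7 kcal/mol to -2.8 kcal/mol holds eight of ten; this step, one of those counted, lies inside that span.

Given a further step of the class, the class's rule gives that step's reaction energy at ωB97M-V/def2-TZVP as the one at M06-2X/def2-TZVP less 3.8 kcal/mol, allowing 1.0 kcal/mol, as far as that span reaches from the median; the margin tells how well the one level can stand in for the other in this class, not how accurate either is.

Applied to this step, the rule turns -70.6 kcal/mol into -74.4 kcal/mol (less 3.8 kcal/mol), where ωB97M-V/def2-TZVP gives -74.8 kcal/mol, a gap of 0.4 kcal/mol, inside the margin; without the median shift the two values lie 4.2 kcal/mol apart.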